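The question is how high the barrier of the step `CC(=O)OC[C:6]1=[CH:9][C@@H:5](C)[N:1]=[N:7][CH2:2]1>>CC(=O)OC[C:6](/[CH:9]=[CH:5]/C)=[CH2:2].[N:1]#[N:7]` stands and what its transition state looks like. The forecaster's first thought on seeing the structures was that a ring should fall apart here into dinitrogen and a conjugated diene. The forecaster reasoned that six electrons would move around the ring and that no intermediate would be needed.

As drawn, from left to right, this step is a retro-Diels-Alder loss of dinitrogen from a 3,6-dihydropyridazine to a diene.

The ring of `CC(=O)OC[C:6]1=[CH:9][C@@H:5](C)[N:1]=[N:7][CH2:2]1` has six members. Going round it from N1, one meets N7, C2, C6, C9 and C5, and C5 is bonded back to N1. N1 and N7 share a double bond, and C6 and C9 share the other double bond of the ring. C2 is a methylene carbon, C5 carries a methyl group and one hydrogen, and C6 carries the side chain with the ester group. C5-N1 and C2-N7 break, N7-N1 rises to a triple bond, C5-C9 and C6-C2 each rise to a double bond, and C9-C6 drops to a single bond. The two fragments are the diene `C=C(/C=C/C)COC(C)=O` and dinitrogen, `N#N`.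

The forecaster expected both carbon-nitrogen bonds to break in one concerted event. It reasoned that the two bonds should still differ, with a secondary carbon at C5 and an unsubstituted methylene at C2. The forecaster argued that any partial radical or cationic character on a stretching bond's carbon would be better borne by the substituted carbon. From this one would expect C5-N1 to be the longer of the two carbon-nitrogen bonds at the saddle point, and the forecaster expected C2-N7 to stay the shorter one. The forecaster thought that the side chain on C6 should neither help nor hinder much. The forecaster reasoned that the release of a very stable dinitrogen molecule would make the step strongly downhill, and that this would push the transition state before the midpoint. The forecaster argued that the nitrogen-nitrogen bond should need an appreciable stretch of the carbon-nitrogen bonds before it could shorten. The forecaster concluded that the transition state should be central. The forecaster thought that thermal loss of dinitrogen from this kind of ring should be easy, and it reasoned that the methyl group on C5 should nudge the barrier down a little.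

Turning to the calculation, the path has a single stage. The length of C5-N1 is the next question. The optimised structures give a C5-N1 distance of 1.52 Å at the reactant end of the path and a C5-N1 distance of 1.87 Å at the transition state. The forecast of 2.30 Å for C5-N1 was 0.43 Å too long. On the methylene side, the path runs from a C2-N7 distance of 1.50 Å at the reactant end of the path to a C2-N7 distance of 1.79 Å at the transition state. The forecast of 2.05 Å for C2-N7 was 0.26 Å too long.

How far have the bonds changed? By bond order is meant the Wiberg bond order in the IAO basis, by charge the IAO charge, at B3LYP-D3(BJ)/def2-SVP. The bond order of C5-N1 at the transition state, 0.55, is smaller than that of C2-N7, 0.62. In the forming diene unit, the calculation has a C5-C9 bond order of 1.28 at the transition state, a C6-C2 bond order of 1.24 and a C9-C6 bond order of 1.54. The departing nitrogen pair shows an N7-N1 bond order of 2.34. The two breaking bonds share a synchronicity of 0.92 at the transition state. C5-N1 has covered 41% of the way to its product bond order at the transition state, and C2-N7 has covered 35% of the way to its product bond order. The two breaking bonds have made 38% of their change in bond order on average. The blind forecast that the transition state would be central does not hold: the transition state is early.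

The energies remain. Unless something else is named, an energy here is an electronic energy at PBE0-D3(BJ)/def2-TZVP on geometries from B3LYP-D3(BJ)/def2-SVP in the gas phase, and a barrier is counted from the minimum at the reactant end of the path. Across the whole step the calculation yields a -27.7 kcal/mol reaction energy in electronic energy between the minima at the two ends of the path at PBE0-D3(BJ)/def2-TZVP//B3LYP-D3(BJ)/def2-SVP in the gas phase. The climb itself comes out as a barrier in electronic energy above the minimum at the reactant end of the path at PBE0-D3(BJ)/def2-TZVP//B3LYP-D3(BJ)/def2-SVP in the gas phase that comes to 11.5 kcal/mol. The blind forecast of 30.0 kcal/mol for the barrier in electronic energy above the minimum at the reactant end of the path at PBE0-D3(BJ)/def2-TZVP//B3LYP-D3(BJ)/def2-SVP in the gas phase was 18.5 kcal/mol too high. With the geometries unchanged, a better level, ωB97M-V/def2-TZVP, gives this step a reaction energy of -36.0 kcal/mol.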